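Start with what the forecaster could see and what it could not: the structures, the bonds that change, the level and the medium, and not one number of the calculation. Here is the reaction as drawn: `C[N-:9][N+:7]#[C:3]C(F)(F)F.CN(C)C(=O)[C:5](C)=[CH2:8]>>CN(C)C(=O)[C@@:5]1(C)[C:3](C(F)(F)F)=[N:7][N:9](C)[CH2:8]1`. As drawn, from left to right, this step is a 1,3-dipolar cycloaddition of a nitrile imine to an alkene. Partner A is `C[N-:9][N+:7]#[C:3]C(F)(F)F`, which bears C3, N7 and N9, and partner B is `[CH2:8]=[C:5](C)C(=O)N(C)C`, which bears C5 and C8.

Read the labels with me. C3 carries the trifluoromethyl group, and N9 carries a methyl group. C5 carries a methyl group and the dimethylamide group, while C8 is a methylene end. Two bonds must form, C3-C5 and N9-C8, and they close a five-membered ring.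

What would you have reasoned from that alone? The forecaster reasoned that the trifluoromethyl group left partner A electron-poor and that the amide left partner B electron-poor as well. It expected a poor electronic match. The fully substituted carbon C5 should add further cost, and both effects should push the barrier up. Against that, the forecaster argued that the dipole had little to lose on bending and that the reaction would be strongly exothermic. So the transition state should come early, with both forming bonds still long. C3-C5 was expected to be the longer contact, with the trifluoromethyl group on one side and the fully substituted C5 on the other. N9-C8 was expected to be the shorter one, with an open methylene end and an electron-rich nitrogen.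

Now open the calculation, and begin at the saddle point, where the reacting atoms form a ring of five atoms. How long is the first contact? The optimised structure has C3-C5 measuring 2.36 Å at the transition state. The forecast of 2.40 Å for C3-C5 turned out 0.04 Å too long, which counts as a hit. And the second contact? Here the same structure has N9-C8 measuring 2.28 Å. The forecast of 2.27 Å for N9-C8 turned out 0.01 Å too short, which counts as a hit. For scale, the path ends with C3-C5 measuring 1.54 Å at the product end of the path and N9-C8 measuring 1.46 Å.

Turn next to the bonding itself: charges are IAO charges and bond orders are Wiberg bond orders in the IAO basis, at B3LYP-D3(BJ)/def2-SVP. The two new contacts show a bond order of 0.22 for C3-C5 at the transition state and a bond order of 0.27 for N9-C8. Beside them, the calculation has a bond order of 2.04 for C3-N7, a bond order of 1.60 for C5-C8 and a bond order of 1.50 for N9-N7. So how far along is the step? C3-C5 has covered 23% of the way to its product bond order, and N9-C8 has covered 28% of the way to its product bond order. On average the two forming bonds stand at 25% of their change in bond order. At the transition state, N9-C8 and C3-C5 are about equally far along. Along the path the bonds change in one stage. The blind forecast that the transition state would be early holds: this is an early transition state.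

What happens to the charge meanwhile? Partner A has given up 0.05 e of charge at the transition state, and partner B has taken up 0.05 e of charge at the transition state. Which orbital pair do you look at? The gap from the HOMO of partner A to the LUMO of partner B at B3LYP-D3(BJ)/def2-SVP, 6.5 eV, is larger than the gap from the HOMO of partner B to the LUMO of partner A at B3LYP-D3(BJ)/def2-SVP, 5.0 eV.

Now for the energies. Energies are given in electronic energy at ωB97M-V/def2-TZVP//B3LYP-D3(BJ)/def2-SVP in the gas phase and a barrier is counted from the separated molecules, unless something else is named. What does it cost to bring each partner into shape? The electronic distortion energy of partner B at B3LYP-D3(BJ)/def2-SVP in the gas phase, 8.1 kcal/mol, is smaller than that of partner A, 12.3 kcal/mol. Set against that cost stands an electronic interaction energy of -18.4 kcal/mol between the two distorted partners at the transition state at B3LYP-D3(BJ)/def2-SVP in the gas phase. Across the whole step, the calculation arrives at a reaction energy of -71.0 kcal/mol at ωB97M-V/def2-TZVP//B3LYP-D3(BJ)/def2-SVP in the gas phase, in electronic energy, between the separate, relaxed molecules of the two sides.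

That leaves the question you have been waiting for: how high is the climb? With the saddle point and the minima on both sides kept as optimised at B3LYP-D3(BJ)/def2-SVP, the barrier in electronic energy above the separated molecules in the gas phase comes to 2.1 kcal/mol at B3LYP-D3(BJ)/def2-SVP, 11.6 kcal/mol at B3LYP/6-31G(d), 2.1 kcal/mol at PBE0-D3(BJ)/def2-SVP, 9.8 kcal/mol at ωB97X-D/def2-TZVP and 7.2 kcal/mol at ωB97M-V/def2-TZVP. The blind forecast of 14.5 kcal/mol for the barrier in electronic energy above the separated molecules at ωB97M-V/def2-TZVP//B3LYP-D3(BJ)/def2-SVP in the gas phase turned out 7.3 kcal/mol too high.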